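Which bonds have to change in `C/[C:4](N)=[C:2](O)\[C:7](N)=[CH:1]/C>>C[C:4]1(N)[C:2](O)=[C:7](N)[CH:1]1C`? C4-C1 forms, and it is the one new bond. C2-C4 drops to a single bond, C7-C1 drops to a single bond, and C2-C7 rises to a double bond. Those are the four changes, and no bond breaks. C4 and C1 are the ends of the carbon chain C4, C2, C7, C1, so the drawn product holds a ring of four carbons. C4 carries a methyl group and an amino group, C2 a hydroxy group, C7 an amino group, and C1 a methyl group and a hydrogen.

What has to be known about the structures behind any energy? The saddle point and the minima on both sides were optimised at B3LYP-D3(BJ)/def2-SVP in the gas phase. At that saddle point the reacting atoms form a ring of four atoms. Every other level below is a single point on those geometries. How high is the barrier, how far does its value differ from level to level, and what of the reaction energy? Barriers are counted from the minimum at the reactant end of the path; unless something else is named they are given in electronic energy, in the gas phase, at B3LYP-D3(BJ)/def2-SVP.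

Start with the geometry's own level, where the calculation finds a barrier of 39.3 kcal/mol in electronic energy above the minimum at the reactant end of the path at B3LYP-D3(BJ)/def2-SVP in the gas phase. The other end of the path brings a reaction energy in electronic energy between the minima at the two ends of the path at B3LYP-D3(BJ)/def2-SVP in the gas phase that comes to 15.6 kcal/mol.

What part does the dispersion term play in that barrier? At B3LYP-D3(BJ)/def2-SVP, in electronic energy, the D3(BJ) dispersion term moves the barrier, counted from the minimum at the reactant end of the path, by 0.4 kcal/mol, which counts as about the same. The next level to check is the one that leaves this term out. There the climb comes to a barrier of 39.7 kcal/mol in electronic energy above the minimum at the reactant end of the path at B3LYP/def2-SVP//B3LYP-D3(BJ)/def2-SVP in the gas phase. Its counterpart for the two ends is a reaction energy in electronic energy between the minima at the two ends of the path at B3LYP/def2-SVP//B3LYP-D3(BJ)/def2-SVP in the gas phase that comes to 15.4 kcal/mol.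

Two further single points remain to be tested. What barrier does the next one return? It returns a barrier of 42.7 kcal/mol in electronic energy above the minimum at the reactant end of the path at M06-2X/def2-TZVP//B3LYP-D3(BJ)/def2-SVP in the gas phase. How large is the shift from the geometry's own level? In electronic energy in the gas phase, the change from B3LYP-D3(BJ)/def2-SVP to M06-2X/def2-TZVP//B3LYP-D3(BJ)/def2-SVP raises the barrier, counted from the minimum at the reactant end of the path, by 3.4 kcal/mol. For the two ends of the path there is a reaction energy in electronic energy between the minima at the two ends of the path at M06-2X/def2-TZVP//B3LYP-D3(BJ)/def2-SVP in the gas phase that comes to 13.8 kcal/mol.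

One single point remains. What does it say of the same saddle point? This single point yields a barrier of 40.8 kcal/mol in electronic energy above the minimum at the reactant end of the path at ωB97M-V/def2-TZVP//B3LYP-D3(BJ)/def2-SVP in the gas phase. And the shift? In electronic energy in the gas phase, the change from B3LYP-D3(BJ)/def2-SVP to ωB97M-V/def2-TZVP//B3LYP-D3(BJ)/def2-SVP raises the barrier, counted from the minimum at the reactant end of the path, by 1.6 kcal/mol. The last number to ask for belongs to the two ends again, and the calculation has a reaction energy in electronic energy between the minima at the two ends of the path at ωB97M-V/def2-TZVP//B3LYP-D3(BJ)/def2-SVP in the gas phase that comes to 11.3 kcal/mol.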